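`C[Si](C)(C)[C@H:1]1[C:5](=O)[CH:4]=[C:9]1c1ccco1>>C[Si](C)(C)/[CH:1]=[C:9](\c1ccco1)[CH:4]=[C:5]=O`

`COC[C:9]1=[CH:4][C:5](=O)[C@@H:1]1[Si](C)(C)C>>COC/[C:9]([CH:4]=[C:5]=O)=[CH:1]\[Si](C)(C)C`

One class holds both reactions shown: taken from left to right as drawn, either one is an electrocyclic ring opening of a cyclobutenone to a vinylketene.

The single change between the two structures is the group on C9: a 2-furyl group in the 2-furyl member, a methoxymethyl group in the methoxymethyl member. On the left-hand side of each member stands a cyclobutenone, a ring of four carbon atoms with a carbonyl group in the ring and a trimethylsilyl group on a neighbouring ring carbon. The ring runs C1, C5, C4, C9 and back to C1; C5 carries the carbonyl oxygen, C4 and C9 share the ring double bond, and C1 carries the silyl group. On the right-hand side of each member stands an open-chain vinylketene: C1 is doubly bonded to C9, C9 is singly bonded to C4, and C4 is doubly bonded to C5, the ketene carbon. The C1-C5 bond breaks, and the ring is gone. C9-C1 rises to a double bond, C5-C4 rises to a double bond, and C4-C9 drops to a single bond. The varied group sits directly on C9, an atom whose bonds change, on each side: on the left at the ring double bond, on the right at the chain carbon between C1 and C4. The 2-furyl group is joined to C9 through a ring carbon of the furan, the methoxymethyl group through its methylene carbon.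

One definition serves both members: right-hand side less left-hand side, taken between the reactant and the product, each at its lowest located minimum; lower means more negative or less positive, and a lower member is named only where the two differ by more than 1.0 kcal/mol; the same structures, those optimised at B3LYP-D3(BJ)/def2-SVP, are used at both levels; what is compared throughout is the electronic reaction energy in the gas phase. At B3LYP/def2-SVP, 2.1 kcal/mol is computed as the reaction energy of the 2-furyl member, -4.2 kcal/mol as that of the methoxymethyl member: the methoxymethyl member is lower in reaction energy by 6.3 kcal/mol. Taken at B3LYP-D3(BJ)/def2-SVP, the reaction energy is 1.6 kcal/mol in the 2-furyl member's case and -3.8 kcal/mol in the methoxymethyl member's, so that the methoxymethyl member lies 5.4 kcal/mol lower. The methoxymethyl member's reaction energy less the 2-furyl member's equals the energy of an exchange on paper, in which the methoxymethyl member's reaction runs forwards and the 2-furyl member's backwards. On going from B3LYP/def2-SVP to B3LYP-D3(BJ)/def2-SVP the reaction energy of the 2-furyl member shifts by -0.5 kcal/mol, the one of the methoxymethyl member by +0.4 kcal/mol; that takes the difference from -6.3 kcal/mol to -5.4 kcal/mol: a change of 0.9 kcal/mol. The count for this class covers 350 pairs built from 307 reactions: the median sizes are 0.6 kcal/mol for the shift of a reaction energy and 0.4 kcal/mol for the change of a difference; in eight pairs out of ten the change stays at 0.8 kcal/mol or less; of 253 pairs with a lower member at B3LYP/def2-SVP, that member is still the lower at B3LYP-D3(BJ)/def2-SVP in 238, the other one in none, and the call is too close in 15; that count includes this pair. Given a further pair from this class, the difference at B3LYP/def2-SVP is kept as the estimate at B3LYP-D3(BJ)/def2-SVP, with 0.8 kcal/mol either way covering eight cases out of ten; the lower member stays the lower in 238 of 253 pairs that can be ranked; one reaction energy alone shifts by 0.6 kcal/mol in the median, more than the 0.4 kcal/mol of a difference but short of double; whether either level is right in itself, these counts do not say. In this pair the difference changes by 0.9 kcal/mol, outside the rule's 0.8 kcal/mol; and the methoxymethyl member keeps the lower reaction energy from B3LYP/def2-SVP to B3LYP-D3(BJ)/def2-SVP.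

How often such an estimate holds was counted on some computed cases of the class; for further cases it may hold less often.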